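How high is the barrier when the saturated ring of this acyl urea changes shape? The drawing gives the case: `C(NC(N(S[N:3]1[CH2:2][CH2:4][CH2:5][CH2:1][CH2:6]1)c1ccccc1)=O)(=O)c1c(cccc1F)F`. Sulfur joins N3 to a urea nitrogen that also carries a phenyl group, and the far side of the urea ends in a benzoyl group with fluorine on both carbons ortho to the carbonyl group. The motion is a piperidine ring moving out of its chair. The ring atoms C2, C4, C5, C1, C6 and N3 make up the moving part, and N3 is the only ring atom with a substituent. Both energies and geometries rest on the neural network potential OrbMol v2.

The forecaster treated the ring as a relative of cyclohexane, with its only substituent on N3, and took the chair-to-twist-boat change of that parent as the model. Most of the cost was placed in eclipsing along C2-C4, C4-C5, C5-C1 and C1-C6 as the ring crossed a half-chair-like region, with some angle strain at the crest. The long nitrogen-sulfur bond was judged to hold the urea arm away from the ring, equatorial in the chair, and nitrogen bonded to sulfur was taken to be somewhat flattened. Torsions around N3 seemed softer than those around a ring carbon, as nitrogen has one fewer substituent to eclipse, and this was thought to trim both the barrier and the twist-boat penalty a little. The phenyl and difluorobenzoyl groups lay too far from C4, C5 and C1 to add much, and the sulfur tether appeared able to adjust in the twist-boat and avoid new crowding. The forecaster therefore settled on a barrier a little under that of the parent carbocycle, with the twist-boat well above the chair.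

From the chair the ring moves to a twist-boat. The scale is gas-phase electronic energy, from the first minimum. The calculated path requires a climb of 8.7 kcal/mol to the saddle point. The path started from a single starting conformer. The guess for the barrier, 10.0 kcal/mol, came out 1.3 kcal/mol too high. The end lies 4.7 kcal/mol above the start. The profile also gives 4.0 kcal/mol for the reverse step. The guess of 5.2 kcal/mol for the end minus the start came out 0.5 kcal/mol too high. The potential aims to copy ωB97M-V with def2-TZVPD. Geometric readings along the path locate the crest. The ring's puckering amplitude reads 0.58 Å at the top of the barrier, against 0.55 Å in the chair and 0.77 Å in the twist-boat. At the top of the barrier the sum of the three bond angles at N3 comes to 360°; it is about 360° in the chair and about 355° in the twist-boat. Other ways out of this chair, and the other chair, were not computed.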